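The propanoyl member is `CCC(=O)C[N+:7]([B-:3](F)(F)[CH2:2][CH:1]=[CH2:8])=[CH2:4]>>CCC(=O)C[N:7]([B:3](F)F)[CH2:4][CH2:8][CH:1]=[CH2:2]`, and the 4-cyanophenyl member is `N#Cc1ccc(C[N+:7]([B-:3](F)(F)[CH2:2][CH:1]=[CH2:8])=[CH2:4])cc1>>N#Cc1ccc(C[N:7]([B:3](F)F)[CH2:4][CH2:8][CH:1]=[CH2:2])cc1`. One class holds both reactions shown: taken from left to right as drawn, either one is a transfer of the allyl group from boron to the imine carbon within the adduct of an allylborane with an imine, over a ring of six, giving an aminoborane.

One group is exchanged between the two structures: a propanoyl group in the propanoyl member, a 4-cyanophenyl group in the 4-cyanophenyl member. The left-hand side of each reaction is one molecule with two formal charges, negative on B3 and positive on N7. B3 bears two fluorine atoms and the allyl chain, attached through C2 and ending in the double bond between C1 and C8. N7 is bonded to B3 and joined by a double bond to the methylene carbon C4. The right-hand side is one neutral aminoborane, in which N7 carries a chain of four carbons, running from C4 through C8 and C1 to C2.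

In both reactions, C8-C4 forms and C2-B3 breaks. C1-C2 rises to a double bond. C8-C1 drops to a single bond, and N7-C4 drops to a single bond.

On both sides, the changed group is attached to a methylene carbon bonded to N7. That methylene carbon separates the group from N7, and the group stands not on an atom whose bonds change but on a neighbour of one. The point of attachment is the carbonyl carbon in the propanoyl member and a ring carbon in the 4-cyanophenyl member, whose cyano group stands at the opposite position of the ring.

Right-hand side less left-hand side, taken between the reactant and the product, each at its lowest located minimum: that is either member's reaction energy; structures are not part of the comparison: reactants and products are those optimised at B3LYP-D3(BJ)/def2-SVP for both levels; which member has the lower, that is the more negative, reaction energy is said only for differences above 1.0 kcal/mol; the reaction energies compared are electronic ones, for the gas phase. The reaction energies at B3LYP-D3(BJ)/def2-SVP are -25.5 kcal/mol (the propanoyl member) and -25.4 kcal/mol (the 4-cyanophenyl member): a difference of 0.1 kcal/mol, too close to call. At B3LYP-D3(BJ)/def2-TZVP, -25.3 kcal/mol is computed as the reaction energy of the propanoyl member, -24.2 kcal/mol as that of the 4-cyanophenyl member, so that the propanoyl member lies 1.1 kcal/mol lower. The 4-cyanophenyl member's reaction energy less the propanoyl member's equals the energy of an exchange on paper, in which the 4-cyanophenyl member's reaction runs forwards and the propanoyl member's backwards. From B3LYP-D3(BJ)/def2-SVP to B3LYP-D3(BJ)/def2-TZVP, +0.2 kcal/mol is the shift of the propanoyl member's reaction energy and +1.2 kcal/mol that of the 4-cyanophenyl member's; the difference was +0.1 kcal/mol and becomes +1.1 kcal/mol: a change of 1.0 kcal/mol. For 182 counted pairs from 134 reactions of the class, this change of level shifts a reaction energy by 0.9 kcal/mol and the difference within a pair by 0.4 kcal/mol, median sizes; in eight pairs out of ten the difference changes by at most 0.8 kcal/mol; a lower member is named at B3LYP-D3(BJ)/def2-SVP in 102 pairs; at B3LYP-D3(BJ)/def2-TZVP that member stays lower in 90, gives way in none, and the call is too close in 12; this pair is one of the pairs counted for the class. If a further pair from the class is to be judged, the difference at B3LYP-D3(BJ)/def2-SVP serves as the estimate at B3LYP-D3(BJ)/def2-TZVP, to within 0.8 kcal/mol eight times out of ten; in 90 of the 102 ranked pairs the lower member stays the same; for a single reaction energy the median shift is 0.9 kcal/mol: at least twice a difference's 0.4 kcal/mol; the counts compare one setting with the other and give no verdict on either level. This pair: a change of 1.0 kcal/mol in the difference, outside the 0.8 kcal/mol that covers eight pairs in ten; and a ranking is possible at B3LYP-D3(BJ)/def2-TZVP (the propanoyl member lower) but not at B3LYP-D3(BJ)/def2-SVP.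

How often such an estimate holds was counted on some computed cases of the class; for further cases it may hold less often.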